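Reading `[CH2:7]=[O+:3][O-:6].FC(F)CCCC[OH:2]>>FC(F)CCCC[O:2][CH2:7][O:3][OH:6]`, I have to make C7-O2 and O6-H2 and break O2-H2. C7-O3 drops to a single bond in the same step. The step drawn here, read from left to right, is an addition of the O-H bond of a single water or alcohol molecule across a carbonyl oxide, computed in the gas phase. Partner A is `[CH2:7]=[O+:3][O-:6]`, which bears O3, O6 and C7, and partner B is `[OH:2]CCCCC(F)F`, which bears O2 and H2. In partner A, C7 is a methylene end, O3 carries the formal plus charge and O6 carries the formal minus charge. In partner B, O2 is a hydroxyl oxygen on a chain of four methylene groups, and the chain ends in a difluoromethyl group. Three things stay open for me: how far the bonds have come at the transition state, which partner gives electrons, and how high the barrier stands.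

I settle the geometry now. The optimised transition state has lengths of 2.05 Å for C7-O2 and 1.65 Å for O6-H2 and 1.02 Å for O2-H2 at the transition state, and it has a single imaginary frequency of 242i cm-1. How far has each bond come? The charges are IAO charges and the bond orders are of Wiberg's kind, in the IAO basis, at B3LYP-D3(BJ)/def2-SVP. C7-O2 stands at 29% of its change in bond order at the transition state. On the hydrogen's side, O6-H2 stands at 10% of its change in bond order, and O2-H2 stands at 9% of its change in bond order. Along the path O6-H2 and O2-H2 change together. Where does this point lie between reactant and product? The three forming and breaking bonds have made 16% of their change in bond order on average at the transition state, and this is an early transition state.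

Now the electrons. Which partner gives them up? Partner B has given up 0.09 e of charge at the transition state, and partner A has taken up 0.09 e of charge at the transition state. I look at the two oxygens that compete for H2. The reactant end has O2 with a charge of -0.57 e at the reactant end of the path and O6 with a charge of -0.41 e. The transition state has O2 with a charge of -0.46 e at the transition state and O6 with a charge of -0.49 e. Which orbital pair lies closer? The gap from the HOMO of partner B to the LUMO of partner A at B3LYP-D3(BJ)/def2-SVP, 4.9 eV, is smaller than the gap from the HOMO of partner A to the LUMO of partner B at B3LYP-D3(BJ)/def2-SVP, 7.7 eV.

That leaves the energy. Energies are given in electronic energy at ωB97M-V/def2-TZVP//B3LYP-D3(BJ)/def2-SVP in the gas phase and a barrier is counted from the complex of the two partners, unless something else is named. How high is the climb? The calculation gives a 2.2 kcal/mol barrier above the complex of the two partners, in electronic energy at ωB97M-V/def2-TZVP//B3LYP-D3(BJ)/def2-SVP in the gas phase. What does it cost to bend each partner into shape? I find that the electronic distortion energy of partner B at B3LYP-D3(BJ)/def2-SVP in the gas phase, 4.5 kcal/mol, is smaller than that of partner A, 10.6 kcal/mol. Where does the step end? I land on a reaction energy of -44.4 kcal/mol between the minima at the two ends of the path, in electronic energy at ωB97M-V/def2-TZVP//B3LYP-D3(BJ)/def2-SVP in the gas phase.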